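Exam question: for `C[Si-:2](C)[S@@H+:7]CCc1c(F)c(F)c(F)c(F)c1F>>C[SiH:2](C)[S:7]CCc1c(F)c(F)c(F)c(F)c1F`, which bonds change, what does the transition state look like, and how high is the barrier?

Si2-H7 forms and S7-H7 breaks. Si2-S7 is drawn as a single bond on both sides. As drawn, from left to right, this step is a shift of a hydrogen from sulfur to silicon in the Lewis adduct of a silylene with a single thiol molecule, the second half of the insertion into the S-H bond, computed in the gas phase.

Si2 carries two methyl groups and the formal negative charge of the drawing. S7 carries the formal positive charge, H7 and a two-carbon chain that ends in a benzene ring with five fluorine atoms. The product as drawn has no formal charges. Three questions are open: how long are the two reacting bonds at the saddle point, how far has each come, and which atoms take up or give away electrons as H7 moves across?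

The two ends of the path have S7-H7 measuring 1.35 Å at the reactant end of the path and Si2-H7 measuring 1.50 Å at the product end of the path. Between them, the saddle point has Si2-H7 at 1.71 Å and S7-H7 at 1.59 Å at the transition state, with a single imaginary frequency of 809i cm-1.

Bond orders are Wiberg bond orders in the IAO basis and charges are IAO charges, at B3LYP-D3(BJ)/def2-SVP. The transition state carries Si2-H7 with a bond order of 0.48 at the transition state and S7-H7 with a bond order of 0.48. The link between the two heavy atoms has Si2-S7 with a bond order of 0.66. Si2-H7 stands at 54% of its change in bond order, and S7-H7 stands at 53% of its change in bond order. Si2-H7 and S7-H7 are about equally far along at the transition state, with a synchronicity of 0.99 at the transition state. The saddle point is central, and the path runs in one stage.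

Now the electrons. The calculation starts from Si2 with a charge of 0.29 e at the reactant end of the path, S7 with a charge of 0.15 e and H7 with a charge of 0.10 e. The saddle point has Si2 with a charge of 0.52 e at the transition state, S7 with a charge of -0.08 e and H7 with a charge of 0.06 e.

How high is the barrier, and where does the step end? Unless something else is named, an energy here is an electronic energy at ωB97M-V/def2-TZVP on geometries from B3LYP-D3(BJ)/def2-SVP in the gas phase and a barrier is counted from the minimum at the reactant end of the path. The calculation finds a 12.3 kcal/mol barrier at ωB97M-V/def2-TZVP//B3LYP-D3(BJ)/def2-SVP in the gas phase, in electronic energy, above the minimum at the reactant end of the path. For the end of the step, the computed value is a reaction energy of -55.8 kcal/mol at ωB97M-V/def2-TZVP//B3LYP-D3(BJ)/def2-SVP in the gas phase, in electronic energy, between the minima at the two ends of the path.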